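Which bonds are new and which are gone when the two molecules drawn here become one, and what sits at their reacting atoms? On the left stands a five-membered ring, `Cl[C:9]1=[CH:4]C[CH:5]=[CH:8]1`, with a chlorine on C9, the ring carbon next to the reacting atom C4, and a methylene group joining C4 to the other reacting atom, C5. Beside it stands `c1ccc([C:1](c2ccccc2)=[S:2])cc1`, whose C1 bears two phenyl groups and carries a double bond to the sulfur S2. The right side holds one molecule, `Cl[C:9]1=[CH:8][C@@H:5]2C[C@H:4]1[S:2][C:1]2(c1ccccc1)c1ccccc1`. The step drawn here, read from left to right, is a hetero-Diels-Alder reaction of a diene with a thiocarbonyl compound.

In the ring on the left, C4 and C9 are joined by a double bond, C9 and C8 by a single bond, and C8 and C5 by a double bond; C4 and C5 are the two ends of this diene. Two bonds form. C5-C1 is a new carbon-carbon bond, from one diene end to the carbon that holds the phenyl groups. C4-S2 is a new carbon-sulfur bond, from the diene end beside the chlorine-bearing C9 to the sulfur. No bond breaks. C1-S2 drops to a single bond, C9-C4 drops to a single bond, C5-C8 drops to a single bond, and C8-C9 rises to a double bond. The atoms C4, C9, C8, C5, C1 and S2 make up a new six-membered ring, and the methylene carbon bridges it from C4 to C5. C4 and C5 are the two bridgeheads of this bicyclic skeleton, each drawn with a defined configuration.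

In this class two molecules become one; a reaction energy here is the product side's energy less the reactant side's, taken between the separate, relaxed molecules of the two sides; a single level serves throughout, B3LYP-D3(BJ)/def2-SVP in the gas phase, for geometries and harmonic frequencies too; free energies are for ideal gases at 298.15 K, each species at 1 atm; the entropy term of a correction is minus that temperature times the change of entropy, so a loss of entropy gives it a plus sign. For this step the calculation gives a reaction energy of -20.7 kcal/mol in electronic energy and of -3.0 kcal/mol in free energy: its correction is +17.7 kcal/mol. +14.9 kcal/mol is the entropy term by itself: two freely moving molecules have become one, which trades translation and rotation for vibration; the remaining +2.8 kcal/mol of the correction comes from zero-point energy and thermal enthalpy. Over 30,148 computed steps of every class in which two molecules become one (up to 28 non-hydrogen atoms), the median correction is +18.1 kcal/mol, four in five from +16.0 kcal/mol to +19.8 kcal/mol; without a class to go by, the rule by the count of molecules gives the estimate: the electronic reaction energy plus 18.1 kcal/mol, with a margin of 2.1 kcal/mol. The margin is too narrow for some kinds of joining, though, whose correction is only about 15 kcal/mol. +17.9 kcal/mol is the median correction of 160 counted steps of this one class; four in five of them lie from +16.9 kcal/mol to +18.9 kcal/mol; this step's own correction lies inside that range. To estimate the reaction energy in free energy of a further step of this class, add 17.9 kcal/mol to its electronic reaction energy and allow a margin of 1.0 kcal/mol, that range's farthest reach from its median, which covers at least four in five of the counted steps; what the margin covers is the correction's spread, not the error of a reaction energy. Worked on this step, the rule by the count of molecules gives -2.6 kcal/mol; the calculation has -3.0 kcal/mol; the two lie 0.4 kcal/mol apart, inside the count's margin of 2.1 kcal/mol. By the class's median, -20.7 kcal/mol plus 17.9 kcal/mol, the estimate for this step is -2.8 kcal/mol: a gap of 0.2 kcal/mol to the computed -3.0 kcal/mol, inside the class's margin of 1.0 kcal/mol; here the class's rule comes nearer.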